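Two bonds have to be made in `C=C[C:2]#[N+:9][O-:5].C1CC1[C:8]#[CH:4]>>C=C[c:2]1[n:9][o:5][cH:4][c:8]1C1CC1`: C2-C8 and O5-C4, and no bond between the drawn atoms has to be broken outright. As drawn, from left to right, this step is a 1,3-dipolar cycloaddition of a nitrile oxide to an alkyne.

On the left, C2 carries the vinyl group and is joined by a triple bond to N9, which bears the formal positive charge, and O5 on N9 bears the formal negative charge. In the alkyne, C8 carries the cyclopropyl group and a triple bond links it to C4, the terminal carbon with its hydrogen. C2-C8 joins the carbon bearing the vinyl group to the carbon bearing the cyclopropyl group, and O5-C4 joins the oxygen to the terminal carbon. C2, N9, O5, C4 and C8 then make up a five-membered ring in the product. The vinyl group stays on C2 and the cyclopropyl group stays on C8, and the three-membered ring of that group is drawn alike on both sides.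

The saddle point of this step, where the reacting atoms form a ring of five atoms, and the minima on both sides were optimised at B3LYP-D3(BJ)/def2-SVP in the gas phase. The other levels enter as single points on those structures: B3LYP/6-31G(d), M06-2X/def2-TZVP and ωB97X-D/6-311+G(d,p). What does each of the three do to the barrier, and in which direction? And what number does each attach to the step as a whole?

Unless something else is named, barriers are counted from the separated molecules and given in electronic energy, in the gas phase, at B3LYP-D3(BJ)/def2-SVP. The shifts come before the barriers themselves, one level at a time. For the saddle point of this step, going from B3LYP-D3(BJ)/def2-SVP to B3LYP/6-31G(d)//B3LYP-D3(BJ)/def2-SVP, in electronic energy in the gas phase, raises the barrier, counted from the separated molecules, by 4.5 kcal/mol. With the second of the three, going from B3LYP-D3(BJ)/def2-SVP to M06-2X/def2-TZVP//B3LYP-D3(BJ)/def2-SVP, in electronic energy in the gas phase, raises the barrier, counted from the separated molecules, by 7.6 kcal/mol. With the third, going from B3LYP-D3(BJ)/def2-SVP to ωB97X-D/6-311+G(d,p)//B3LYP-D3(BJ)/def2-SVP, in electronic energy in the gas phase, raises the barrier, counted from the separated molecules, by 5.0 kcal/mol.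

How high, then, are the barriers themselves? The reference point for those shifts is a barrier of 12.9 kcal/mol in electronic energy above the separated molecules at B3LYP-D3(BJ)/def2-SVP in the gas phase. The single points come in the same order, and the calculation gives a barrier of 17.4 kcal/mol in electronic energy above the separated molecules at B3LYP/6-31G(d)//B3LYP-D3(BJ)/def2-SVP in the gas phase. Next stands a barrier of 20.5 kcal/mol in electronic energy above the separated molecules at M06-2X/def2-TZVP//B3LYP-D3(BJ)/def2-SVP in the gas phase. The third entry is a barrier of 17.9 kcal/mol in electronic energy above the separated molecules at ωB97X-D/6-311+G(d,p)//B3LYP-D3(BJ)/def2-SVP in the gas phase.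

The whole step, from the two separate reactants to the finished ring, has a number of its own at each of the four levels. At the level of the optimisation, the step has a reaction energy that comes to -78.8 kcal/mol in electronic energy between the separate, relaxed molecules of the two sides at B3LYP-D3(BJ)/def2-SVP in the gas phase. The single points, in the order used above, return a reaction energy that comes to -75.8 kcal/mol in electronic energy between the separate, relaxed molecules of the two sides at B3LYP/6-31G(d)//B3LYP-D3(BJ)/def2-SVP in the gas phase. Next comes a reaction energy that comes to -77.7 kcal/mol in electronic energy between the separate, relaxed molecules of the two sides at M06-2X/def2-TZVP//B3LYP-D3(BJ)/def2-SVP in the gas phase. The last of the four is a reaction energy that comes to -80.2 kcal/mol in electronic energy between the separate, relaxed molecules of the two sides at ωB97X-D/6-311+G(d,p)//B3LYP-D3(BJ)/def2-SVP in the gas phase.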